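Question: which bonds change in the step `C[C@@H:5]1[N:6]=[N:7][CH2:3][CH:1]=[C:4]1C1CC1>>C/[CH:5]=[C:4](\C1CC1)[CH:1]=[CH2:3].[N:6]#[N:7]`, and between which atoms?

The step drawn here, read from left to right, is a retro-Diels-Alder loss of dinitrogen from a 3,6-dihydropyridazine to a diene.

Two bonds have to break, C5-N6 and C3-N7, each joining a ring carbon to a ring nitrogen. No pair of atoms that stands apart in the reactant is joined on the product side. What is new there lies within pairs already bonded: C5-C4 rises to a double bond, C1-C3 rises to a double bond, and N7-N6 rises to a triple bond. C4-C1 drops to a single bond.

The reactant is one molecule with a six-membered ring of four carbons and two adjacent nitrogens. C5 carries a methyl group and one hydrogen and is a stereocentre. C3 is a methylene carbon bonded to N7 and C1. C1 carries one hydrogen, and C4 carries the cyclopropyl group and no hydrogen.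

The product side has two separate molecules. One is dinitrogen, made of N6 and N7. The other is an open-chain diene with the carbon sequence C5, C4, C1, C3, where C3 is a methylene end. The stereocentre at C5 is gone, and the drawn double bond between C5 and C4 has the methyl group and the cyclopropyl group cis.

One set of geometries, optimised at B3LYP-D3(BJ)/def2-SVP, serves both levels; all energies are electronic energies in the gas phase; a reaction energy is the difference between the separate, relaxed molecules of the two sides. At B3LYP-D3(BJ)/def2-SVP this step's reaction energy is -29.7 kcal/mol; at ωB97M-V/def2-TZVP it is -34.5 kcal/mol; the shift is -4.8 kcal/mol. In this class, with 345 steps counted, the shift has a median of -5.0 kcal/mol, eight of ten from -6.5 kcal/mol to -3.4 kcal/mol; among those counted, this step lies inside that span. As to a further step of the class, take 5.0 kcal/mol off its reaction energy at B3LYP-D3(BJ)/def2-SVP to estimate the one at ωB97M-V/def2-TZVP, give or take 1.6 kcal/mol, as far as that span reaches from the median; that margin is on the change of level alone. Worked on this step, -29.7 kcal/mol less 5.0 kcal/mol makes -34.7 kcal/mol; at ωB97M-V/def2-TZVP the calculation gives -34.5 kcal/mol; the two values lie 0.2 kcal/mol apart, inside the margin.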